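On the ring of `O=C1C=CC(=O)[C:6](F)=[CH:1]1`, the reacting carbons are C1 and C6, joined by a double bond. C6 carries a fluorine atom and C1 a hydrogen atom, and each of these two ring carbons is also bonded to a carbonyl carbon of the ring. The ring has six atoms: its two carbonyl carbons stand opposite each other, and across from C1 and C6 lies a second carbon-carbon double bond, with one hydrogen on each of its carbons. The partner, `C[C:5]#[N+:8][O-:2]`, is a chain of three reacting atoms with a methyl group at one end: the methyl carbon is bonded to C5, C5 is joined to N8 by a triple bond, and N8 is bonded to O2. N8 carries a formal positive charge and O2 a formal negative charge.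

The whole change is written `C[C:5]#[N+:8][O-:2].O=C1C=CC(=O)[CH:1]=[C:6]1F>>C[C:5]1=[N:8][O:2][C@:6]2(F)C(=O)C=CC(=O)[C@H:1]12`. In this one step, C5-C1 forms and O2-C6 forms, while C5-N8 drops to a double bond and C1-C6 drops to a single bond. The product, `C[C:5]1=[N:8][O:2][C@:6]2(F)C(=O)C=CC(=O)[C@H:1]12`, holds a new ring of five atoms, made up of C5, N8, O2, C6 and C1, and this ring is fused to the six-membered ring through C1 and C6. The formal charges of the partner are absent from the drawn product. The methyl group stays on C5. The fluorine atom stays on C6, which is now bonded to O2, C1, the fluorine atom and a carbonyl carbon. The hydrogen atom stays on C1, which is now bonded to C5, C6, that hydrogen atom and the other carbonyl carbon. Both carbonyl groups and the second carbon-carbon double bond remain in the six-membered ring as drawn, and C1 and C6 are drawn as stereocentres.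

This reaction's class has a card, which rests on 54 reactions of our own computing; each is, as drawn, a 1,3-dipolar cycloaddition of a nitrile oxide to an alkene, and has a path that joins its two ends; all of them pair a nitrile oxide with a doubly activated cyclic alkene. Energies are electronic energies at ωB97M-V/def2-TZVP//B3LYP-D3(BJ)/def2-SVP in the gas phase; a barrier counts from the separated molecules. Eight of ten barriers of the card lie between 5.1 kcal/mol and 12.6 kcal/mol; the median is 7.4 kcal/mol. How far such an estimate carries, the members show: left out in turn and given the median of the others, they are missed by 2.3 kcal/mol on the mean; for 56% of them the estimate lies within two kcal/mol. This reaction's own estimate, made without it, is 7.3 kcal/mol. The calculation gives a barrier of 8.3 kcal/mol. Among the card's barriers this one lies inside the span that holds eight of ten. At 1.0 kcal/mol too low, the estimate's miss is smaller than the card's mean error of 2.3 kcal/mol. At the saddle point, for C5-C1 the card's middle eight tenths run from 2.11 Å to 2.24 Å, the card's estimate is 2.17 Å, the calculated length 2.14 Å; for O2-C6 the card's middle eight tenths run from 2.20 Å to 2.38 Å, the card's estimate is 2.29 Å, the calculated length 2.25 Å. By how far its bonds have changed, this is an early transition state.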